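In the step `Cn1c([C:5](Cc2cccnc2)=[O:1])cc2cc(F)ccc21.[MnH:3]<-1<-2(<-[C-]#[O+])(<-[P:6](CC[NH:7]2CC[P:2]1(C)C)(C)C)<-[C-]#[O+]>>Cn1c([C@H:5](Cc2cccnc2)[O-:1])cc2cc(F)ccc21.[Mn+:3]<-1<-2(<-[C-]#[O+])(<-[C-]#[O+])<-[P:6](C)(CC[NH:7]2CC[P:2]1(C)C)C`, as the drawing has it, C5-H3 forms, and Mn3-H3 breaks. OrbMol v2 (a neural network potential) supplied both energies and geometries. Read the metal first: in the starting complex Mn3 holds two carbon monoxide ligands and an amine pincer with two dimethylphosphino arms. H3 sits on Mn3 as the hydride, and N7 of the pincer carries H7, while P2 and P6 are the phosphorus atoms of its arms. Arrows in the drawing mark ligands that give both electrons of the bond. The other partner is a ketone: C5 is doubly bonded to O1, and it also carries a methylene group leading to a pyridine ring and an indole ring with fluorine on its benzene part and a methyl group on its nitrogen. The two drawn molecules lie together as one complex at the start. H3 is the atom that moves, from Mn3 to C5. As drawn, the step is a hydride transfer from manganese to a carbonyl carbon, which gives an ion pair. After the step, the drawing puts a negative charge on O1 and a positive charge on Mn3, and C5 is a stereocentre carrying the former H3.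

Does H3 let go of the metal entirely? It is not drawn, but at the end H3 is still held by Mn3 as well. Does H7 travel to O1, and do the ions part? At the end H7 is still on N7 and holds O1, and the two ions lie together as a pair. Which spin state applies? The complex was computed as a singlet at all three points. What can be said of the shape before the step and after the step? No bond lengths are given for the start and the end, as too few were checked.

How far has H3 travelled at the saddle point? C5-H3 comes to 1.67 Å at the transition state, and at the transition state Mn3-H3 measures 1.74 Å. The angle Mn3-H3-C5 measures 151° in the transition structure. Has O1 already met H7? O1···H7 comes to 1.73 Å at the saddle point, and N7-H7 reads 1.03 Å in the transition structure. What of the carbonyl? At the transition state O1-C5 comes to 1.25 Å. How does the pincer hold the metal? Mn3-N7 comes to 2.13 Å in the transition structure, and Mn3-P6 measures 2.27 Å in the transition structure. Mn3-P2 measures 2.25 Å at the transition state.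

Now the energies. OrbMol v2 aims to copy ωB97M-V/def2-TZVPD, and a small network trained at this level on like steps corrected its electronic energies. Zero-point energy is left out of the electronic energies, and a hydrogen moves in this step. The scale is gas-phase electronic energy, from the first minimum. The step crosses a 5.8 kcal/mol barrier. Only one starting conformer and arrangement of the partners was followed. End minus start is 0.1 kcal/mol, too little to call one the lower.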